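`C[N:1]=[N+:9]=[N-:7].Fc1cccc([C:5]#[CH:8])c1>>C[n:1]1[n:9][n:7][cH:8][c:5]1-c1cccc(F)c1`

`COC[N:1]=[N+:9]=[N-:7].Fc1cccc([C:5]#[CH:8])c1>>COC[n:1]1[n:9][n:7][cH:8][c:5]1-c1cccc(F)c1`

As drawn, from left to right, either reaction is a 1,3-dipolar cycloaddition of an azide to an alkyne.

One thing differs between the two drawings: the group on N1, a methyl in the methyl member and a methoxymethyl in the methoxymethyl member. In the methyl member, N1 is bonded straight to the methyl carbon. In the methoxymethyl member, N1 is bonded to a methylene carbon, that carbon to an oxygen, and the oxygen to a terminal methyl. N1 is an atom that gains a bond, and in both members the group stands directly on it.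

The azide is the chain of three nitrogens: N1 carries the group, N9 is the central nitrogen with the formal positive charge, and N7 is the terminal nitrogen with the formal negative charge. The alkyne is identical in both reactions. C5 and C8 are its two triple-bonded carbons; C5 carries a benzene ring with a fluorine meta to the alkyne, and C8 carries a hydrogen.

Two bonds form in each reaction: N1-C5 and N7-C8. No bond breaks as drawn. N1-N9 and N9-N7 stay in place as ring bonds, and so does C5-C8, the former triple bond.

Each product is a triazole, a ring of five atoms running N1, N9, N7, C8, C5 and back to N1. The group stays on N1, the fluorophenyl ring stays on the neighbouring C5, and C8 keeps its hydrogen.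

The zero of both barriers is the separated molecules; the numbers compared are electronic energies in the gas phase; no structure is optimised anew for either level: the geometries are those of B3LYP-D3(BJ)/def2-SVP; no lower barrier is named where the two lie within 1.0 kcal/mol.

At M06-2X/def2-TZVP, the methyl member has a barrier of 21.4 kcal/mol and the methoxymethyl member one of 20.2 kcal/mol: the two lie 1.2 kcal/mol apart, and the methoxymethyl member has the lower barrier.

For the methyl member the barrier at ωB97M-V/def2-TZVP is 18.8 kcal/mol, for the methoxymethyl member it is 17.7 kcal/mol; the gap is 1.1 kcal/mol, and the lower barrier is the methoxymethyl member's.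

From M06-2X/def2-TZVP to ωB97M-V/def2-TZVP the methyl member's barrier moves by -2.6 kcal/mol and the methoxymethyl member's by -2.5 kcal/mol; the gap between the two, counted as the methoxymethyl member's barrier less the methyl member's, changes from -1.2 kcal/mol to -1.1 kcal/mol, by 0.1 kcal/mol.

Among 420 counted pairs that 327 reactions of the class form, the same change of level moves a barrier by 2.6 kcal/mol in the median and a pair's gap by 0.1 kcal/mol, sizes without sign; eight of ten gaps move by 0.3 kcal/mol or less; the order that is called at M06-2X/def2-TZVP, in 229 pairs, stands at ωB97M-V/def2-TZVP in 217, is turned round in none and is too close to call in 12; the count takes in this pair too.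

With a further pair of the class in view, the gap at ωB97M-V/def2-TZVP is estimated as the gap at M06-2X/def2-TZVP, plus or minus 0.3 kcal/mol in eight cases of ten; the barriers themselves move at least twice as far: 2.6 kcal/mol in the median against 0.1 kcal/mol; none of these numbers says how accurate either level is.

This pair's gap moves by 0.1 kcal/mol, within the allowance of 0.3 kcal/mol; the methoxymethyl member has the lower barrier at M06-2X/def2-TZVP and at ωB97M-V/def2-TZVP alike: the order holds.

How often such an estimate holds was counted on some computed cases of the class; for further cases it may hold less often.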